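Start with the drawing: `COC(OC)[C:1](=[C:2]=[O:5])[C:9](C)=[O:4].CO[C:8]#[CH:3]>>COC(OC)[c:1]1[c:2](=[O:5])[c:8](OC)[cH:3][o:4][c:9]1C`. C1 carries the dimethoxymethyl group and stands between two carbons: the ketene carbon C2, double-bonded to O5, and the acetyl carbon C9, which carries a methyl group and the oxygen O4. On the other partner, C8 carries a methoxy group and C3 carries a hydrogen. Two bonds are new in the product: C2-C8 forms and O4-C3 forms. The product is a six-membered ring holding one oxygen, with a carbonyl group and a methyl group on it and the dimethoxymethyl group still in place.

As drawn, from left to right, this step is a [4+2] cycloaddition of an alpha-oxoketene with an alkyne to a 4H-pyran-4-one.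

The forecaster reasoned that the central ketene carbon C2 would be strongly electrophilic. It reasoned that a ketene should add through this carbon with ease. The forecaster judged that the alkyne would be a stiffer and less nucleophilic partner, which would nudge the barrier up somewhat. Turning a cumulated ketene and an alkyne pi bond into two sigma bonds was expected to be strongly downhill. The forecaster thought that the conjugated ring of the product would push the same way.

What follows is electronic energy at ωB97M-V/def2-TZVP on geometries from B3LYP-D3(BJ)/def2-SVP in the gas phase wherever nothing else is named, with each barrier counted from the separated molecules. The calculation finds a barrier of 27.2 kcal/mol in electronic energy above the separated molecules at ωB97M-V/def2-TZVP//B3LYP-D3(BJ)/def2-SVP in the gas phase. On the height of the climb, the blind forecast of 16.0 kcal/mol for the barrier in electronic energy above the separated molecules at ωB97M-V/def2-TZVP//B3LYP-D3(BJ)/def2-SVP in the gas phase was 11.2 kcal/mol too low.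

A chemist reading this number should also see what the same saddle point gives elsewhere. Across the levels tried, the barrier in electronic energy above the separated molecules in the gas phase, always with the saddle point and the minima on both sides as optimised at B3LYP-D3(BJ)/def2-SVP, comes to 19.9 kcal/mol at B3LYP-D3(BJ)/def2-SVP, 24.1 kcal/mol at B3LYP/6-31G(d), 29.2 kcal/mol at ωB97X-D/def2-TZVP and 27.2 kcal/mol at ωB97M-V/def2-TZVP. Set against the level of the geometries, going from B3LYP-D3(BJ)/def2-SVP to B3LYP/6-31G(d)//B3LYP-D3(BJ)/def2-SVP, in electronic energy in the gas phase, raises the barrier, counted from the separated molecules, by 4.2 kcal/mol. In the same way, going from B3LYP-D3(BJ)/def2-SVP to ωB97X-D/def2-TZVP//B3LYP-D3(BJ)/def2-SVP, in electronic energy in the gas phase, raises the barrier, counted from the separated molecules, by 9.3 kcal/mol.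

Solvent comes last, in four separate cases. First, going from the gas phase to a conductor-like polarizable continuum model of acetonitrile at B3LYP-D3(BJ)/def2-SVP, in electronic energy, raises the barrier, counted from the separated molecules, by 2.1 kcal/mol. Next, going from the gas phase to the SMD (solvation model based on density) continuum model of acetonitrile at B3LYP-D3(BJ)/def2-SVP, in electronic energy, raises the barrier, counted from the separated molecules, by 1.9 kcal/mol. Then, going from the gas phase to a conductor-like polarizable continuum model of toluene at B3LYP-D3(BJ)/def2-SVP, in electronic energy, raises the barrier, counted from the separated molecules, by 1.2 kcal/mol. Finally, going from the gas phase to the SMD (solvation model based on density) continuum model of toluene at B3LYP-D3(BJ)/def2-SVP, in electronic energy, raises the barrier, counted from the separated molecules, by 1.2 kcal/mol.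

Now to where the step leads. The path ends with a -49.4 kcal/mol reaction energy in electronic energy between the minima at the two ends of the path at ωB97M-V/def2-TZVP//B3LYP-D3(BJ)/def2-SVP in the gas phase. The same path shows a -53.2 kcal/mol reaction energy in electronic energy between the minima at the two ends of the path at B3LYP-D3(BJ)/def2-SVP in the gas phase. The step also has a -60.6 kcal/mol reaction energy in electronic energy between the separate, relaxed molecules of the two sides at ωB97M-V/def2-TZVP//B3LYP-D3(BJ)/def2-SVP in the gas phase. The blind forecast of -52.0 kcal/mol for the reaction energy in electronic energy between the separate, relaxed molecules of the two sides at ωB97M-V/def2-TZVP//B3LYP-D3(BJ)/def2-SVP in the gas phase was 8.6 kcal/mol too high.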